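`CC(=O)[N-:1]/[N+:8](C)=[N:5]/C(F)(F)F.Cl[C:6]#[CH:7]>>CC(=O)[N:1]1[N:8](C)[N:5](C(F)(F)F)[CH:7]=[C:6]1Cl`

`CC(=O)[N-:1]/[N+:8](C)=[N:5]/C(F)(F)F.C[C:6]#[CH:7]>>CC(=O)[N:1]1[N:8](C)[N:5](C(F)(F)F)[CH:7]=[C:6]1C`

Read from left to right, both reactions drawn here are of one class: each is a 1,3-dipolar cycloaddition of an azimine to an alkyne.

Same in the chloro member and the methyl member: the azimine, an open chain of three nitrogens, N1, N8 and N5. N1 carries an acetyl group and the formal negative charge. N8, in the middle, carries a methyl group and the formal positive charge, and has a double bond to N5. N5 carries a trifluoromethyl group. The other partner is a terminal alkyne with the triple bond C7-C6 and a hydrogen on C7.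

Two new bonds join the partners: N5-C7 forms at one end of the chain, N1-C6 forms at the other. N5-N8 drops to a single bond, and C7-C6 becomes a double bond. The one changed group sits on C6: a chlorine atom in the chloro member, a methyl group in the methyl member. C6 is itself a reacting atom, the carbon that gains the new bond to N1.

Each product is a neutral five-membered ring of N1, N8, N5, C7 and C6, with the acetyl group on N1, the methyl group on N8, the trifluoromethyl group on N5 and the hydrogen on C7.

Electronic energy and the level B3LYP-D3(BJ)/def2-SVP apply to every barrier here; either member's barrier starts from the separated molecules; both media use one set of geometries, optimised in the gas phase; gaps of 1.0 kcal/mol or less are left uncalled.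

In the gas phase one finds a barrier of 9.9 kcal/mol for the chloro member and of 7.3 kcal/mol for the methyl member: the two lie 2.6 kcal/mol apart, and the methyl member has the lower barrier.

For the chloro member the barrier in a conductor-like polarizable continuum model of toluene is 11.2 kcal/mol, for the methyl member it is 9.5 kcal/mol; between the two lies a gap of 1.7 kcal/mol, the methyl member being the lower.

From the gas phase to the conductor-like model of toluene the chloro member's barrier moves by +1.3 kcal/mol and the methyl member's by +2.2 kcal/mol; the methyl member's barrier less the chloro member's makes a gap of -2.6 kcal/mol before the change and of -1.7 kcal/mol after, a move of 0.9 kcal/mol.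

Taking the counted pairs of the class together, 532 pairs of 359 reactions, a single barrier moves by a median of 2.0 kcal/mol, the gap of a pair by a median of 0.6 kcal/mol, signs left aside; eight of ten gaps stay within 1.2 kcal/mol; counted over the 355 pairs whose gap is called in the gas phase: the same order in the conductor-like model of toluene in 325, the other order in 2, too close to call in 28; this pair is among those counted.

Turning to a further pair of the class, the gap in the conductor-like model of toluene is usually found within 1.2 kcal/mol of the gap in the gas phase; the barriers themselves move at least twice as far: 2.0 kcal/mol in the median against 0.6 kcal/mol; none of these numbers says how accurate the continuum model is.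

Worked on this pair: a move of 0.9 kcal/mol, within the allowance of 1.2 kcal/mol; the methyl member has the lower barrier in the gas phase and in the conductor-like model of toluene alike: the order holds.

How often such an estimate holds was counted on some computed cases of the class; for further cases it may hold less often.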